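Which bonds change between the labelled atoms in `C[C:5](=O)[N:6](N)[CH2:2][OH:9]>>N[N:6]=[CH2:2].C[C:5](=O)[OH:9]`, and how high is the barrier of the step? N6 carries three groups as drawn: the acetyl group through C5, an amino group, and a hydroxymethyl group through C2. What changes in this step is this: a carbon-oxygen bond forms, a carbon-nitrogen bond breaks, a carbon-oxygen bond breaks and a carbon-nitrogen single bond becomes a double bond; the class of this step holds steps that start from one molecule, taken from two public data sets and computed anew, that share one pattern of such changes with it. The class takes in which changing bonds share an atom and leaves out all else in a structure; in size the members go up to 10 non-hydrogen atoms.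

The reactant is a hydrazide. C5 is the carbonyl carbon of the acetyl group, bonded to a methyl group, to its carbonyl oxygen and to N6. N6 bears no hydrogen, and its amino group gives it a second nitrogen as neighbour. C2 is a methylene carbon with two hydrogens, standing between N6 and O9. O9 is a hydroxyl oxygen, three bonds from C5 as drawn. The bond C5-O9 forms, joining the hydroxyl oxygen to the carbonyl carbon. The bond N6-C5 breaks, which takes the acetyl group off the nitrogen. The bond C2-O9 breaks as well, and C2-N6 rises to a double bond. C5, N6, C2 and O9 are the reacting atoms, and at the saddle point they stand in a ring of four atoms. In the products C5 bears O9 as the hydroxyl group of acetic acid, and C2 is the methylene end of formaldehyde hydrazone.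

Measured from the minimum at the reactant end of the path, the two barriers share one level, B3LYP-D3(BJ)/def2-SVP in the gas phase, which also gave geometries and harmonic frequencies; in this class one molecule passes through the saddle point. The energy that vibrations keep at absolute zero, the zero-point energy, differs between starting point and saddle point: that difference is added to the electronic barrier. -2.7 kcal/mol: that is the correction of this step, whose barrier is 60.3 kcal/mol in electronic energy and 57.6 kcal/mol with zero-point energy. Over 134 counted steps of the class: a median correction of -3.2 kcal/mol, -4.0 kcal/mol to -2.3 kcal/mol for four in five; this step's correction lies inside that range. For a further step of the class: its electronic barrier less 3.2 kcal/mol, margin 0.9 kcal/mol: enough in at least four of five counted steps. Here: 60.3 kcal/mol less 3.2 kcal/mol leaves 57.1 kcal/mol, against 57.6 kcal/mol computed: 0.5 kcal/mol apart, inside the margin.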